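`C[C:1](C)=[S+:3][O-:8].FC(F)(F)[C:7]#[CH:2]`

Two methyl groups sit on C1 of the sulfine, next to S3 and its oxygen O8, and a trifluoromethyl group sits on C7 of the alkyne, whose other end C2 bears hydrogen: `C[C:1](C)=[S+:3][O-:8].FC(F)(F)[C:7]#[CH:2]>>C[C:1]1(C)[S:3][O:8][CH:2]=[C:7]1C(F)(F)F`. As drawn, from left to right, this step is a 1,3-dipolar cycloaddition of a sulfine (a thiocarbonyl oxide) to an alkyne. As drawn, two bonds form, C1-C7 and O8-C2, while C1-S3 drops to a single bond and C2-C7 drops from a triple to a double bond. The product holds a five-membered ring of C1, S3, O8, C2 and C7.

The forecaster reasoned that the trifluoromethyl group would polarize the alkyne and leave C2 the more electron-poor end, and that pairing it with O8 should be favourable. The forecaster judged that C1 with its two methyl groups should make a demanding contact with C7. Bending the stiff alkyne and the dipole should add a further cost, and the forecaster concluded that these costs would outweigh the polarization. For the overall step the forecaster reasoned that two pi bonds would be traded for two sigma bonds. It expected the strong new carbon-oxygen bond to be offset by the weak sulfur-oxygen link, by the ring and by the lost stabilization of the dipole, but it still expected a clearly downhill balance.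

For what follows, energies are given in electronic energy at ωB97M-V/def2-TZVP//B3LYP-D3(BJ)/def2-SVP in the gas phase, unless something else is named, and a barrier is counted from the separated molecules. The calculation arrives at a barrier in electronic energy above the separated molecules at ωB97M-V/def2-TZVP//B3LYP-D3(BJ)/def2-SVP in the gas phase that comes to 18.8 kcal/mol. For this height, the blind forecast of 23.0 kcal/mol for the barrier in electronic energy above the separated molecules at ωB97M-V/def2-TZVP//B3LYP-D3(BJ)/def2-SVP in the gas phase was 4.2 kcal/mol too high.

One saddle point can carry several such numbers, and vibrations enter next. The first correction brings a barrier in electronic energy with zero-point energy above the separated molecules at ωB97M-V/def2-TZVP//B3LYP-D3(BJ)/def2-SVP in the gas phase that comes to 20.0 kcal/mol. Next comes a barrier in enthalpy above the separated molecules at ωB97M-V/def2-TZVP//B3LYP-D3(BJ)/def2-SVP in the gas phase that comes to 19.4 kcal/mol. Going from electronic energy to free energy (harmonic, 1 atm) at B3LYP-D3(BJ)/def2-SVP in the gas phase raises the barrier, counted from the separated molecules, by 13.8 kcal/mol. That leaves a barrier in free energy (harmonic, 1 atm) above the separated molecules at ωB97M-V/def2-TZVP//B3LYP-D3(BJ)/def2-SVP in the gas phase that comes to 32.6 kcal/mol. Low modes are treated apart in the following step. With that treatment the saddle point stands at a barrier in free energy (low modes after Grimme, 1 atm) above the separated molecules at ωB97M-V/def2-TZVP//B3LYP-D3(BJ)/def2-SVP in the gas phase that comes to 33.2 kcal/mol.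

A standard state names the reference to which a free energy refers: for dissolved molecules that is a fixed concentration, not a fixed pressure. Referred to that concentration, the harmonic treatment yields a barrier in free energy (harmonic, 1 M) above the separated molecules at ωB97M-V/def2-TZVP//B3LYP-D3(BJ)/def2-SVP in the gas phase that comes to 30.7 kcal/mol. The low-mode treatment then yields a barrier in free energy (low modes after Grimme, 1 M) above the separated molecules at ωB97M-V/def2-TZVP//B3LYP-D3(BJ)/def2-SVP in the gas phase that comes to 31.3 kcal/mol.

The step ends at the ring, with a reaction energy of -49.1 kcal/mol in electronic energy between the minima at the two ends of the path at ωB97M-V/def2-TZVP//B3LYP-D3(BJ)/def2-SVP in the gas phase. Beside it stands a reaction energy of -58.2 kcal/mol in electronic energy between the minima at the two ends of the path at B3LYP-D3(BJ)/def2-SVP in the gas phase. The remaining figure is a reaction energy of -55.3 kcal/mol in electronic energy between the separate, relaxed molecules of the two sides at ωB97M-V/def2-TZVP//B3LYP-D3(BJ)/def2-SVP in the gas phase. The blind forecast of -38.0 kcal/mol for the reaction energy in electronic energy between the separate, relaxed molecules of the two sides at ωB97M-V/def2-TZVP//B3LYP-D3(BJ)/def2-SVP in the gas phase was 17.3 kcal/mol too high.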